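Which bonds have to be made and broken in `C[N:6]1[C:7](=[O:10])[C:8](=[O:9])[CH:2]=[C:1]1c1cccc(C#N)c1>>C/[N:6]=[C:1](\c1cccc(C#N)c1)[CH:2]=[C:8]=[O:9].[C-:7]#[O+:10]`? The step drawn here, read from left to right, is a loss of carbon monoxide from a pyrrole-2,3-dione to an imidoylketene. Two bonds break, N6-C7 and C7-C8, and C7 is the atom common to both. What are you looking at on the reactant side? The molecule is built on a five-membered ring of one nitrogen and four carbons. Take that ring by its labels: N6 carries a methyl group and is bonded to C7 and C1; C7 and C8 are neighbouring carbonyl carbons, with O10 on C7 and O9 on C8; C2 carries one hydrogen and is double-bonded to C1; C1 carries a benzene ring, with a cyano group meta to the point of attachment. Does any pair of atoms that was unbonded become bonded? No pair does: the new double bonds join partners that are already neighbours in the ring. N6-C1 rises to a double bond, and N6 is an imine nitrogen on the product side. C2-C1 drops to a single bond. C8-C2 rises to a double bond, and C8 then stands between two double bonds, one to C2 and one to O9. That chain of C2, C8 and O9 is the ketene end of the larger product, an open chain with the imine carbon C1 at its other end. And what becomes of C7? It forms the second product, a separate molecule with O10 as its one partner. C7-O10 is drawn double in the ring and triple in that molecule, which has a formal negative charge on C7 and a formal positive charge on O10. Both levels are run on one set of geometries, from B3LYP-D3(BJ)/def2-SVP; electronic energies in the gas phase are used throughout; reaction energies are differences between the separate, relaxed molecules of the two sides. For this step the calculation gives a reaction energy of 40.6 kcal/mol at B3LYP-D3(BJ)/def2-SVP and of 29.8 kcal/mol at ωB97M-V/def2-TZVP, a shift of -10.8 kcal/mol. Within the class, over 226 counted steps, the shift has its median at -10.5 kcal/mol; -11.2 kcal/mol to -9.6 kcal/mol holds eight of ten; this step is among those counted and lies inside that span. With a further step of this class in hand, the estimate of the reaction energy at ωB97M-V/def2-TZVP is the value at B3LYP-D3(BJ)/def2-SVP less 10.5 kcal/mol, usually to within 0.9 kcal/mol, that span's farthest reach from its median; the margin is on the shift between the two levels alone, not on how accurate either level is. Applied to this step, the rule turns 40.6 kcal/mol into 30.1 kcal/mol (less 10.5 kcal/mol), where ωB97M-V/def2-TZVP gives 29.8 kcal/mol, 0.3 kcal/mol away, inside the margin.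

How often such an estimate holds was counted on some computed cases of the class; for further cases it may hold less often.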